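Notes to self on one step, structures up front: `O1c2nc([N+](=O)[O-])cn2C[C@H]([N:6](CCC[CH2:9][Br:2])CC(=O)Nc2ccc(OC(F)(F)F)cc2)C1>>[C@@H]1([N+:6]2(CC(Nc3ccc(cc3)OC(F)(F)F)=O)CCC[CH2:9]2)COc2n(cc(n2)[N+]([O-])=O)C1.[Br-:2]`.

The forecaster pictured N6 attacking C9 from the rear and expelling bromide to close the ring. As drawn, the step is a displacement of bromide by an amine of the same chain, which closes a ring.

Reading the drawing: N6 carries the carbamoylmethyl arm, a ring carbon of the bicyclic unit and a four-carbon chain, and C9 is the chain carbon bearing Br2. N6-C9 forms and C9-Br2 breaks. In the product N6 bears a formal positive charge and Br2 stands apart as bromide. The new ring has five atoms.

The forecaster reasoned that a neutral molecule turning into an ion pair should mean charge separation, and that this should push the barrier up. It judged the tether favourable, because a four-carbon chain should allow a nearly collinear approach. It thought N6 a poor nucleophile, since the carbamoylmethyl arm and the nitro-substituted heterocycle should lower its electron density. The amide hydrogen on the arm should reach the departing bromide, and the nearby positive centre should hold it too. The forecaster concluded that these contacts would bring the barrier below that of an unassisted charge-separating process. For the geometry it expected a transition state late in C9-Br2 stretching, with N6-C9 fairly close to bonding.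

Geometries and energies are those of the neural network potential OrbMol v2. Barriers start from the starting minimum, in gas-phase free energy (low modes after Grimme, 298 K, 1 atm), if nothing else is said.

For the overall step the calculation gives a reaction energy that comes to 5.2 kcal/mol between the path's two minima, where the products lie together as an ion pair. How high is the climb? This step has a 34.8 kcal/mol barrier. The blind guess of 24.0 kcal/mol for the barrier lies 10.8 kcal/mol under the calculated value. A single initial conformer underlies the barrier.

Now the breaking bond. The optimised reactant has a C9-Br2 length of 1.95 Å at the reactant end, and the saddle point has C9-Br2 measuring 2.51 Å at the saddle point. The guess of 2.55 Å for C9-Br2 is 0.04 Å longer than the calculated value.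

GFN2-xTB supplied the Wiberg bond orders. The saddle point carries a C9-Br2 bond order of 0.54 at the transition state, next to an N6-C9 bond order of 0.35.

Last comes the new bond. The optimised product has N6-C9 of length 1.52 Å at the path's end, and the saddle point has N6-C9 of length 1.97 Å in the transition structure. The forecast of 2.05 Å for N6-C9 is 0.08 Å longer than the calculated value. The potential aims to copy ωB97M-V/def2-TZVPD. The uphill reaction energy belongs to the gas phase. A polar solvent stabilises the ammonium and bromide ions, and there such a ring closure runs downhill.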